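I start from the drawing: `O=[C:2]=[C:3](F)F.CC[C:5]#[C:6]CC#N>>CC[C:5]1=[C:6](CC#N)[C:2](=O)[C:3]1(F)F`. C2 carries the oxygen and is double-bonded to C3. C3 carries two fluorines. On the other partner, C5 carries an ethyl group and C6 carries a cyanomethyl group. The cyano group stands one methylene away from C6. C5 and C6 share a triple bond. Two bonds form: C3-C5 forms and C2-C6 forms. C3-C2 drops to a single bond. C6-C5 is a triple bond on the left and a double bond on the right. The product holds a four-membered ring. The step drawn here, read from left to right, is a [2+2] cycloaddition of a ketene with an alkyne to a cyclobutenone.

Now I put my questions. How high is the climb to the saddle point? Which kind of energy do I quote it in? Where do I place the zero? How far does the number move with each choice? I take them one at a time.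

I fix my convention now: unless something else is named, an energy here is an electronic energy at ωB97M-V/def2-TZVP on geometries from B3LYP-D3(BJ)/def2-SVP in the gas phase and a barrier is counted from the separated molecules. The bare electronic energy comes first. The step carries a barrier of 4.6 kcal/mol in electronic energy above the separated molecules at ωB97M-V/def2-TZVP//B3LYP-D3(BJ)/def2-SVP in the gas phase.

I add the zero-point energy. The step now shows a barrier of 5.1 kcal/mol in electronic energy with zero-point energy above the separated molecules at ωB97M-V/def2-TZVP//B3LYP-D3(BJ)/def2-SVP in the gas phase.

The enthalpy of activation is the difference in enthalpy between the saddle point and the starting point of the count. For this step the calculation finds a barrier of 4.7 kcal/mol in enthalpy above the separated molecules at ωB97M-V/def2-TZVP//B3LYP-D3(BJ)/def2-SVP in the gas phase.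

I move on to free energy and keep the harmonic treatment for now. The step reaches a barrier of 17.6 kcal/mol in free energy (harmonic, 1 atm) above the separated molecules at ωB97M-V/def2-TZVP//B3LYP-D3(BJ)/def2-SVP in the gas phase. I look at the swap of energy kinds by itself. The barrier, counted from the separated molecules, rises by 13.0 kcal/mol when free energy (harmonic, 1 atm) takes the place of electronic energy at B3LYP-D3(BJ)/def2-SVP in the gas phase.

I change the low modes. The step now takes a barrier of 18.2 kcal/mol in free energy (low modes after Grimme, 1 atm) above the separated molecules at ωB97M-V/def2-TZVP//B3LYP-D3(BJ)/def2-SVP in the gas phase. I keep those low modes and change the standard state. That gives a barrier of 16.3 kcal/mol in free energy (low modes after Grimme, 1 M) above the separated molecules at ωB97M-V/def2-TZVP//B3LYP-D3(BJ)/def2-SVP in the gas phase. I go back to the harmonic modes with that same standard state. Here I get a barrier of 15.7 kcal/mol in free energy (harmonic, 1 M) above the separated molecules at ωB97M-V/def2-TZVP//B3LYP-D3(BJ)/def2-SVP in the gas phase.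

That settles my pass through the kinds. The zero is still open. So far I have counted from the separated molecules. The two partners also form a complex, and that complex is a starting point of its own. I move the zero there. The step then shows a barrier of 8.3 kcal/mol in electronic energy above the complex of the two partners at ωB97M-V/def2-TZVP//B3LYP-D3(BJ)/def2-SVP in the gas phase. I repeat the move for the harmonic free energy. The calculation now places the step at a barrier of 10.7 kcal/mol in free energy (harmonic, 1 atm) above the complex of the two partners at ωB97M-V/def2-TZVP//B3LYP-D3(BJ)/def2-SVP in the gas phase. How far apart do the two zeros lie? Counted from the complex of the two partners the barrier in electronic energy at B3LYP-D3(BJ)/def2-SVP in the gas phase is 6.2 kcal/mol higher than counted from the separated molecules. One caution: in a basis of this size each partner borrows the other's basis functions once the two are close, which lowers the complex and the transition state by a few kcal/mol against the separated molecules (basis-set superposition).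

One question remains: where does the step lead? I note a -70.9 kcal/mol reaction energy in electronic energy between the minima at the two ends of the path at B3LYP-D3(BJ)/def2-SVP in the gas phase. The step ends on a -72.6 kcal/mol reaction energy in electronic energy between the minima at the two ends of the path at ωB97M-V/def2-TZVP//B3LYP-D3(BJ)/def2-SVP in the gas phase.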